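`c1([nH][n:8][c:6](-[c:3]2[cH:4]ccc[c:7]2[CH3:1])[n:2]1/[N:9]=C/c1c(ccc(c1)O)O)=S`

The molecule holds three rings. A five-membered triazole-thione ring carries at C6 a benzene ring with a methyl group on C7, and at N2 an imine arm that runs through N9 to a second benzene ring bearing two hydroxyl groups. The structure is `c1([nH][n:8][c:6](-[c:3]2[cH:4]ccc[c:7]2[CH3:1])[n:2]1/[N:9]=C/c1c(ccc(c1)O)O)=S`. The moving part is the bond C3-C6, which joins the methyl-bearing benzene ring to the triazole ring. What happens here is a biaryl-type turn through the plane. Around C3-C6, N2 bears a nitrogen substituent, N8 is bare, C7 bears a methyl group and C4 bears a hydrogen. In the flat form C7 lines up with N8, and C4 with N2. A second flat form, C7 beside N2, was left out.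

The forecaster, given only the drawing and the motion, judged that neither flanking position on the triazole ring was bulky in the ordinary sense, with N8 offering only a lone pair and N2 offering the imine nitrogen N9. It took the contact between the methyl group and N8 as the milder one, reasoning that a lone pair is small and that methyl hydrogens such as H1 might even feel a weak attraction. On the other side it saw H4 pressing against N9, which lay almost in the triazole plane, and it supposed that the imine arm beyond N9 stood roughly perpendicular to that ring, leaving N9 alone to clash with H4. It then argued that the wide exterior angles of a five-membered ring splayed these contacts apart, making the strain less than in a comparable biphenyl. Regained conjugation between the rings in the flat form, it reasoned, pulled the barrier down further, and bending at C3 and C6, with small out-of-plane movement of the methyl group and N9, relieved still more. Even so, it held that the start stayed strongly twisted, the methyl group and the substituent on N2 together disfavouring coplanarity. It settled on a moderate barrier, with both contacts contributing.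

The calculation follows the turn from the start through the saddle point to the end. A neural network potential named OrbMol v2 provided the energies and structures. How far does the ring turn along this path? At the start the twist about C3-C6 is about 50°, at the transition state 6°, at the end about 70°. The guess for the twist at the start, 68°, lay about 18° too wide. The potential stands in for ωB97M-V with def2-TZVPD. What does the framework around the bond do? C3-C6 runs from 1.47 Å through 1.48 Å in the transition state to 1.47 Å, and the angle C3-C6-N2 runs from 124° through 127° in the transition structure to 123°. The torsion angle C7-C3-C6-N2 is 172° at the transition state. What happens at each contact? Where C7 passes N8, the nearest approach is H1···N8 at 2.51 Å. Where C4 passes N2, H4···N9 closes to 2.15 Å at the transition state. What does the passage cost? Energies are gas-phase electronic energy, measured from the first minimum. The path carries a 4.1 kcal/mol barrier. One initial conformer lies behind the barrier. For the barrier the forecast came to 6.5 kcal/mol, 2.4 kcal/mol too high. How do the two minima compare? The end minus the start is 0.2 kcal/mol, too little to call one the lower.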